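In `[CH2:6]=[O+:4][O-:8].C[C:3](c1ccccc1)=[CH2:7]>>C[C@:3]1(c2ccccc2)[CH2:6][O:4][O:8][CH2:7]1` two bonds have to form, C6-C3 and O8-C7, while C6-O4 and C3-C7 each drop to a single bond. Read the drawing with care: C6 and O8 are the two ends of the three-atom molecule `[CH2:6]=[O+:4][O-:8]`, with O4 in the middle, and C3 and C7 are the two ends of the double bond in `[CH2:7]=[C:3](C)c1ccccc1`. The three-atom molecule stays the same throughout. What is changed is one group on C3: phenyl in the reaction just drawn, the phenyl member, and ethoxy in `[CH2:6]=[O+:4][O-:8].CCO[C:3](C)=[CH2:7]>>CCO[C@:3]1(C)[CH2:6][O:4][O:8][CH2:7]1`, the ethoxy member. The methyl group on C3 stays in both. The change sits directly on an atom that gains a bond.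

A sceptic wants three things known before saying anything about this group. How high is the barrier with each group? What happens to C6-C3, the new bond at the carbon that carries it? And does O8-C7, the new bond at the methylene end, take any notice?

Energies need their terms fixed: energies are given in electronic energy at ωB97M-V/def2-TZVP//B3LYP-D3(BJ)/def2-SVP in the gas phase, unless something else is named, and a barrier is counted from the separated molecules. For the swap of groups, going from the phenyl member to the ethoxy member raises the barrier in electronic energy above the separated molecules at ωB97M-V/def2-TZVP//B3LYP-D3(BJ)/def2-SVP in the gas phase by 6.0 kcal/mol, from -2.8 kcal/mol to 3.2 kcal/mol. A figure for the barrier leaves open what the saddle point itself looks like.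

Before anything is said on how far a bond has come, the yardstick: bond orders are Wiberg bond orders in the IAO basis, at B3LYP-D3(BJ)/def2-SVP. C6-C3 is the bond to examine next, with the group on one of its atoms. In the optimised structures, C6-C3 at the transition state of the ethoxy member, 2.25 Å, is shorter than that bond at the transition state of the phenyl member, 2.42 Å. Both new bonds then have to be read side by side, and the calculation has 2.42 Å for C6-C3 and 2.35 Å for O8-C7 at the transition state of the phenyl member, beside 2.25 Å for C6-C3 and 2.34 Å for O8-C7 at the transition state of the ethoxy member. What about O8-C7, and how evenly do the two new bonds change? The two members are about the same in the O8-C7 distance and the synchronicity, all at the transition state.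

How far have the two forming bonds come? The mean share of their change in bond order that the two forming bonds have made at the transition state of the ethoxy member, 26%, is larger than that at the transition state of the phenyl member, 20%. And where on the path do these structures stand? The transition state is early in both members. Within the phenyl member, which of the two new bonds has come further? O8-C7 and C6-C3 are about equally far along at the transition state of the phenyl member.

Where does the step end, in `CC1(c2ccccc2)COOC1` and in `CCOC1(C)COOC1`? The reaction energy in electronic energy between the separate, relaxed molecules of the two sides at ωB97M-V/def2-TZVP//B3LYP-D3(BJ)/def2-SVP in the gas phase for the ethoxy member, -63.1 kcal/mol, is higher than that for the phenyl member, -67.5 kcal/mol. One check remains on the energies: the barrier in electronic energy above the separated molecules at B3LYP-D3(BJ)/def2-SVP in the gas phase for the ethoxy member, -1.0 kcal/mol, is higher than that for the phenyl member, -6.3 kcal/mol.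

And the C6-C3 distance at the transition state: how does it go with the barrier in this pair?

In this pair the lower barrier in electronic energy above the separated molecules at ωB97M-V/def2-TZVP//B3LYP-D3(BJ)/def2-SVP in the gas phase goes with the longer C6-C3 distance at the transition state.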